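The non-hydrogen atoms of the bonds to be made and broken carry their labels in `O[N:4]=[CH2:8].C[CH2:3][CH2:9]N>>O[NH:4][CH3:8].C/[CH:3]=[CH:9]/N`. What changes in this step is this: a carbon-hydrogen bond forms, a hydrogen-nitrogen bond forms, two carbon-hydrogen bonds break, a carbon-carbon single bond becomes a double bond and a carbon-nitrogen double bond becomes a single bond; the class of this step holds steps that start from two molecules, taken from a public data set and computed anew, that share one pattern of such changes with it. For the class it counts which bonds change and which of them share an atom, nothing else in the molecules; no member has more than 9 non-hydrogen atoms.

C8-H9 and N4-H3 are the two bonds to form; H9-C9 and H3-C3 are the two to break. One partner is formaldehyde oxime: N4 carries a hydroxyl group and is double-bonded to C8, a methylene end with two hydrogens. The other partner is propylamine, a chain of three carbons. In that chain C9 carries the amino group, H9 and one further hydrogen, and its neighbour C3 carries the methyl group, H3 and one further hydrogen. H9 passes from C9 to C8, and H3 passes from C3 to N4. C8-N4 drops to a single bond and C9-C3 rises to a double bond. At the saddle point the reacting atoms form a ring of six: C8, N4, H3, C3, C9 and H9. The oxime ends as methylhydroxylamine, with a new methyl group at C8 and a new hydrogen on N4. The amine ends as an enamine, with the amino group on C9 and the methyl group on C3 drawn trans across the new double bond.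

Barriers from the separated molecules, in electronic energy, in the gas phase, on geometries optimised at B3LYP-D3(BJ)/def2-SVP. At B3LYP-D3(BJ)/def2-SVP this step's barrier is 37.2 kcal/mol, at ωB97M-V/def2-TZVP 49.6 kcal/mol: a move by +12.4 kcal/mol. Eight of ten of the 54 steps of its class computed alike show a move between +8.4 kcal/mol and +11.5 kcal/mol, with a median of +9.5 kcal/mol: this step lies over the upper end of that span. The barrier at ωB97M-V/def2-TZVP of a next step computed alike is estimated by its barrier at B3LYP-D3(BJ)/def2-SVP with the class's median added, give or take 2.0 kcal/mol: in the class itself that held for eight of ten or more of the steps. Two distances for this step: 12.4 kcal/mol between its barriers at B3LYP-D3(BJ)/def2-SVP and at ωB97M-V/def2-TZVP as they stand, 2.9 kcal/mol once the median is added (46.7 kcal/mol): the latter is outside the allowance. This step belongs to the 54 steps counted.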